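`C[Si-:7](C)[S@H+:4]c1cccc(C(F)(F)F)c1`

Look at the left-hand structure and start with silicon. Si7 carries two methyl groups and a formal negative charge, and it is bonded to S4. S4 carries a formal positive charge, the hydrogen H4 and an aryl ring, and that ring has a trifluoromethyl group meta to sulfur. What changes when you go across the arrow? Here is the whole step: `C[Si-:7](C)[S@H+:4]c1cccc(C(F)(F)F)c1>>C[SiH:7](C)[S:4]c1cccc(C(F)(F)F)c1`. The step drawn here, read from left to right, is a shift of a hydrogen from sulfur to silicon in the Lewis adduct of a silylene with a single thiol molecule, the second half of the insertion into the S-H bond, computed in the gas phase.

Compare the two sides atom by atom. On the right, the former H4 is bonded to Si7, so the Si7-H4 bond forms and the S4-H4 bond breaks. Both formal charges are gone from the drawing, and silicon and sulfur are still joined. The methyl groups stay on silicon, and the aryl ring stays on sulfur.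

How high is the saddle point between the two ends? Before you can answer, you have to ask three things: what kind of energy, counted from where, and computed how? Here is the convention we will use: unless something else is named, barriers are counted from the minimum at the reactant end of the path and given in electronic energy, in the gas phase, at ωB97M-V/def2-TZVP//B3LYP-D3(BJ)/def2-SVP. Counted that way, the hydrogen shift needs a 9.9 kcal/mol barrier in electronic energy above the minimum at the reactant end of the path at ωB97M-V/def2-TZVP//B3LYP-D3(BJ)/def2-SVP in the gas phase.

Now hold the structures still and change only the method. What happens to the number? Keeping the structures of the saddle point and of the minima on both sides as B3LYP-D3(BJ)/def2-SVP gave them, the barrier in electronic energy above the minimum at the reactant end of the path in the gas phase is 4.9 kcal/mol at B3LYP-D3(BJ)/def2-SVP, 6.4 kcal/mol at B3LYP/6-31G(d), 5.5 kcal/mol at PBE0-D3(BJ)/def2-TZVP and 9.9 kcal/mol at ωB97M-V/def2-TZVP. Take the level of the geometries as your reference and make one comparison at a time. For the first one, going from B3LYP-D3(BJ)/def2-SVP to B3LYP/6-31G(d)//B3LYP-D3(BJ)/def2-SVP, in electronic energy in the gas phase, raises the barrier, counted from the minimum at the reactant end of the path, by 1.5 kcal/mol. For the second one, going from B3LYP-D3(BJ)/def2-SVP to PBE0-D3(BJ)/def2-TZVP//B3LYP-D3(BJ)/def2-SVP, in electronic energy in the gas phase, moves the barrier, counted from the minimum at the reactant end of the path, by 0.6 kcal/mol: the two values count as about the same.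

What happens when you surround the molecule with a continuum? Three calculations address that question. At B3LYP-D3(BJ)/def2-SVP, in electronic energy, a conductor-like polarizable continuum model of acetonitrile in place of the gas phase raises the barrier, counted from the minimum at the reactant end of the path, by 3.1 kcal/mol. For the second model, at B3LYP-D3(BJ)/def2-SVP, in electronic energy, the SMD (solvation model based on density) continuum model of acetonitrile in place of the gas phase raises the barrier, counted from the minimum at the reactant end of the path, by 2.5 kcal/mol. And for the third, at B3LYP-D3(BJ)/def2-SVP, in electronic energy, a conductor-like polarizable continuum model of toluene in place of the gas phase raises the barrier, counted from the minimum at the reactant end of the path, by 1.7 kcal/mol.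

Where does the step lead? Silicon now holds the hydrogen, and the sulfur keeps its aryl ring. The step shows a reaction energy of -56.9 kcal/mol in electronic energy between the minima at the two ends of the path at B3LYP-D3(BJ)/def2-SVP in the gas phase. It also shows a reaction energy of -59.1 kcal/mol in electronic energy between the minima at the two ends of the path at ωB97M-V/def2-TZVP//B3LYP-D3(BJ)/def2-SVP in the gas phase.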